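`C[C@@:9]1(C2CCC2)[CH2:3][CH:2]=[N:4]1>>C/[C:9](C1CCC1)=[N:4]\[CH:2]=[CH2:3]`

`CC(=O)O[C@:9]1(C)[CH2:3][CH:2]=[N:4]1>>CC(=O)O/[C:9](C)=[N:4]/[CH:2]=[CH2:3]`

Read from left to right, both reactions drawn here are of one class: each is a four-electron ring opening of a 1-azetine.

Same in both: the reactant is a four-membered ring of one nitrogen and three carbons, with one carbon-nitrogen double bond. Going round the ring, the atoms run C9, C3, C2, N4, the double bond lies between C2 and N4, and C9 carries a methyl group. As drawn, C3-C9 breaks and no new bond forms. C3-C2 rises to a double bond, N4-C9 rises to a double bond, and C2-N4 drops to a single bond. The one change is the other substituent on C9. In the cyclobutyl member it is a cyclobutyl group, attached through a ring carbon; in the acetoxy member it is an acetoxy group, attached through its single-bonded oxygen. Either way the group sits directly on C9, one end of the breaking bond. Each product is an open chain: a vinyl group on N4, and C9 bearing the methyl and the varied group.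

Which barrier is the lower is said only for gaps over 1.0 kcal/mol; the geometries come from the gas phase for both media; for either member a barrier is the height above the reactant at its lowest located minimum; electronic energy and the level B3LYP-D3(BJ)/def2-SVP apply to every barrier here.

For the cyclobutyl member the barrier in the gas phase is 34.0 kcal/mol, for the acetoxy member it is 28.8 kcal/mol: the two lie 5.2 kcal/mol apart, and the acetoxy member has the lower barrier.

In a conductor-like polarizable continuum model of toluene the barrier is 34.1 kcal/mol for the cyclobutyl member and 29.5 kcal/mol for the acetoxy member: the two lie 4.6 kcal/mol apart, and the acetoxy member has the lower barrier.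

The change from the gas phase to the conductor-like model of toluene moves the cyclobutyl member's barrier by +0.1 kcal/mol and the acetoxy member's by +0.7 kcal/mol; taken as the acetoxy member's barrier less the cyclobutyl member's, the gap is -5.2 kcal/mol in the gas phase and -4.6 kcal/mol in the conductor-like model of toluene, a move of 0.6 kcal/mol.

Over 399 counted pairs, made of 336 reactions of this class, a barrier's move has a median size of 0.2 kcal/mol, a gap's move one of 0.2 kcal/mol, and eight of ten gaps move by no more than 0.5 kcal/mol; the order that is called in the gas phase, in 266 pairs, stands in the conductor-like model of toluene in 256, is turned round in none and is too close to call in 10; this pair is among those counted.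

Turning to a further pair of the class, the gap in the gas phase carries over to the conductor-like model of toluene as it is, within 0.5 kcal/mol in eight cases of ten; a barrier by itself moves by 0.2 kcal/mol in the median, no further than a gap (0.2 kcal/mol); none of these numbers says how accurate the continuum model is.

For this pair the gap's move is 0.6 kcal/mol: beyond the 0.5 kcal/mol that covers eight cases of ten; and the order stands: the lower barrier is the acetoxy member's in the gas phase and in the conductor-like model of toluene.

How often such an estimate holds was counted on some computed cases of the class; for further cases it may hold less often.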